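What could a forecaster see here, and what was hidden from it? It could see the reactant `CC(=C=O)C/N=C/N` and the product `C[C@]12CN1[C@H](N)C2=O`, with the reacting atoms marked as in `C[C:8](C/[N:1]=[CH:4]/N)=[C:3]=O>>C[C@:8]12C[N:1]1[C@H:4](N)[C:3]2=O`. It could see which bonds change. It saw no length, no energy and no bond order from any calculation.

The drawn structures already say a good deal. C8 and C3 are the two carbons of the cumulated double bond, and C3 carries the oxygen. C8 bears a methyl group and a methylene group, and that methylene group is bonded to N1. N1 is doubly bonded to C4, which carries an amino group. In the product, C4-C3 is a new bond and C8-N1 is a new bond. C8-C3 drops to a single bond, and C4-N1 drops to a single bond. The product holds a three-membered ring made of C8, the methylene carbon and N1, fused to a four-membered ring made of C8, N1, C4 and C3.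

What did the forecaster make of this? The forecaster reasoned, mistakenly, that the amino group on C4 pushes electron density toward C4, so that C4 would act as the attacking partner toward C3; in an amidine that donation makes N1, not C4, the nucleophilic end. It expected the bond from C4 to C3 to be the further developed of the two at the saddle point. The forecaster pictured the bond from C8 to N1 as still long there, since the carbon terminus would have to pyramidalise and the tether would have to bend into the small ring. The forecaster judged the pairing of atoms to be the less natural one, and it expected a demanding barrier for that reason. It also thought that the closing of a small ring at a quaternary carbon should add to the cost. Because one bond would be well developed and the other only starting, the forecaster judged that the transition state would sit centrally on the path.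

What has to be known first is whether there is one saddle point with both bonds in it. In the calculation, the path has a single stage, and the reacting atoms form a ring of four atoms at the transition state, which has a single imaginary frequency of 405i cm-1.

How long is the carbon-carbon contact there? The optimised structure has C4-C3 measuring 1.70 Å at the transition state, against C4-C3 measuring 1.55 Å at the product end of the path. On that distance, the blind forecast of 2.05 Å for C4-C3 at the transition state is 0.35 Å longer than the calculated value.

And the contact between carbon and nitrogen? The same structure shows C8-N1 measuring 2.08 Å, and the ring is closed with C8-N1 measuring 1.54 Å at the product end of the path. The blind forecast of 2.25 Å for C8-N1 at the transition state is 0.17 Å longer than the calculated value.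

Lengths alone do not say how much bonding there is, and a second measure is needed. For it, the charges are IAO charges and the bond orders are of Wiberg's kind, in the IAO basis, at B3LYP-D3(BJ)/def2-SVP. By that measure the bond order of C4-C3 at the transition state, 0.67, is larger than that of C8-N1, 0.38. The other two bonds of the ring come out with a bond order of 1.27 for C8-C3 at the transition state and a bond order of 1.17 for C4-N1. Which of the two contacts moves in the imaginary mode? The mode's make-up is this: of the stretching of the two forming bonds in the imaginary mode, C4-C3 makes up 84%.

How far along is each bond? Counted as a share of the whole change, C4-C3 has made 73% of its change in bond order at the transition state, while C8-N1 has made 43% of its change in bond order. Over both, the two forming bonds have made 58% of their change in bond order on average. As to where the saddle point lies, the blind forecast that the transition state would be central holds: this is a central transition state.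

Does charge shift among the four atoms on the way up? C3 goes from a charge of 0.41 e on C3 at the reactant end of the path to a charge of 0.31 e on C3 at the transition state. C8 goes from a charge of -0.20 e on C8 at the reactant end of the path to a charge of 0.00 e on C8 at the transition state. For N1 the pair is a charge of -0.37 e on N1 at the reactant end of the path and a charge of -0.23 e on N1 at the transition state.

What remains is the energy, and one has to know how it is counted: what follows is electronic energy at ωB97M-V/def2-TZVP on geometries from B3LYP-D3(BJ)/def2-SVP in the gas phase wherever nothing else is named, with each barrier counted from the minimum at the reactant end of the path. Between the two ends the calculation finds an 18.1 kcal/mol reaction energy in electronic energy between the minima at the two ends of the path at ωB97M-V/def2-TZVP//B3LYP-D3(BJ)/def2-SVP in the gas phase. The climb to the saddle point comes out as a barrier of 45.0 kcal/mol in electronic energy above the minimum at the reactant end of the path at ωB97M-V/def2-TZVP//B3LYP-D3(BJ)/def2-SVP in the gas phase. For this height, the blind forecast of 38.0 kcal/mol for the barrier in electronic energy above the minimum at the reactant end of the path at ωB97M-V/def2-TZVP//B3LYP-D3(BJ)/def2-SVP in the gas phase lies 7.0 kcal/mol under the calculated value.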